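`[CH:6]#[N+:2][CH2-:7].FC(F)(F)[C:4]#[N:8]>>FC(F)(F)[C:4]1=[N:8][CH2:7][N:2]=[CH:6]1`

`[CH:6]#[N+:2][CH2-:7].COC[C:4]#[N:8]>>COC[C:4]1=[N:8][CH2:7][N:2]=[CH:6]1`

One class holds both reactions shown: taken from left to right as drawn, either one is a 1,3-dipolar cycloaddition of a nitrile ylide to a cyano group.

Both reactions start from the same nitrile ylide: its CH end, C6, and its methylene end, C7, are joined through the positively charged N2, and the formal minus sits on C7. Its partner on the left-hand side carries a cyano group, made up of C4 and N8. The right-hand side of each reaction is a five-membered ring with no formal charges. Two new bonds close it, C6-C4 and C7-N8. No link between two atoms is gone. C4-N8 is triple on the left-hand side and double on the right-hand side, and the ylide's triple bond likewise ends as a double bond. The one group that changes stands on C4: a trifluoromethyl group in the trifluoromethyl member, a methoxymethyl group in the methoxymethyl member. On each side it sits directly on an atom whose bonds change: the cyano carbon on the left-hand side, and on the right-hand side the ring carbon that carries the new bond to C6 and the double bond to N8.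

The four reaction energies are computed at B3LYP-D3(BJ)/def2-SVP for the gas phase; both reaction energies are defined alike: the difference between the separate, relaxed molecules of the two sides, with the left-hand side subtracted; reactants and products keep the structures optimised at B3LYP-D3(BJ)/def2-SVP, where their harmonic frequencies are computed as well; reaction energies are ranked with their signs, the more negative being the lower, and not ranked at 1.0 kcal/mol or less apart; the zero-point-corrected energy of a molecule is its electronic energy together with what its harmonic vibrations hold at absolute zero.

The reaction energies in electronic energy are -70.2 kcal/mol (the trifluoromethyl member) and -62.7 kcal/mol (the methoxymethyl member); the difference comes to 7.5 kcal/mol, and the lower value belongs to the trifluoromethyl member.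

For the reaction energy in the zero-point-corrected energy the calculation returns -64.4 kcal/mol for the trifluoromethyl member and -56.8 kcal/mol for the methoxymethyl member; the trifluoromethyl member's reaction energy is the lower of the two, by 7.6 kcal/mol.

On paper, the methoxymethyl member's reaction forwards and the trifluoromethyl member's backwards add up to an exchange, whose energy is the methoxymethyl member's reaction energy less the trifluoromethyl member's.

The shifts from electronic energy to the zero-point-corrected energy are +5.8 kcal/mol (the trifluoromethyl member) and +5.9 kcal/mol (the methoxymethyl member); with its sign, the difference is +7.5 kcal/mol before and +7.6 kcal/mol after the change, 0.1 kcal/mol apart.

In this class, where 38 pairs of 30 reactions are counted, one reaction energy shifts by 5.5 kcal/mol and a pair's difference by 0.2 kcal/mol (median sizes); in eight pairs out of ten the difference changes by 0.5 kcal/mol at most; a lower member is named in electronic energy in 27 pairs; in the zero-point-corrected energy that member stays lower in 26, gives way in none, and the call is too close in 1; that count includes this pair.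

For a pair of the class that was not counted, estimate the difference in the zero-point-corrected energy by the one in electronic energy; eight times out of ten the two lie within 0.5 kcal/mol; the lower member stays the lower in 26 of 27 pairs that can be ranked; one reaction energy alone shifts by 5.5 kcal/mol in the median, at least double the 0.2 kcal/mol of a difference; whether the harmonic treatment is right in itself, these counts do not say.

The rule, applied to this pair, misses by 0.1 kcal/mol, within the 0.5 kcal/mol allowed; in electronic energy as in the zero-point-corrected energy, the lower reaction energy belongs to the trifluoromethyl member.

How often such an estimate holds was counted on some computed cases of the class; for further cases it may hold less often.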